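`Clc1ccc([C:2]#[N+:4][S-:5])cc1.CC[C:6]#[CH:7]>>CC[c:6]1[c:2](-c2ccc(Cl)cc2)[n:4][s:5][cH:7]1`

`Clc1ccc([C:2]#[N+:4][S-:5])cc1.c1coc([C:6]#[CH:7])n1>>Clc1ccc(-[c:2]2[n:4][s:5][cH:7][c:6]2-c2ncco2)cc1`

Read from left to right, both reactions drawn here are of one class: each is a 1,3-dipolar cycloaddition of a nitrile sulfide to an alkyne.

The single change between the two drawings: the ethyl member carries an ethyl group on C6, and the oxazol-2-yl member carries an oxazol-2-yl group on that same atom. Everything else is shared. The nitrile sulfide in both has a para-chlorophenyl ring on C2, C2 triple-bonded to N4, and N4 bonded to S5, drawn with a plus charge on N4 and a minus charge on S5. Its partner in each member is a terminal alkyne: C6 triple-bonded to C7, with a hydrogen on C7. The ethyl group is a two-carbon chain joined through its methylene carbon. The oxazol-2-yl group is a five-membered ring holding one oxygen and one nitrogen, joined through the carbon between those two atoms.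

Two bonds form in both members, C2-C6 and S5-C7, and no bond breaks. C2-N4 and C6-C7, drawn triple in the reactants, end up as ring bonds. The new five-membered ring runs C2, N4, S5, C7, C6. Note for later: the changed group stands directly on C6, an atom of the new bond C2-C6, while C7 keeps its hydrogen.

Both products are isothiazoles with the para-chlorophenyl ring on C2 and the changed group on the neighbouring C6. In the oxazol-2-yl member's product, a single bond from C6 links two five-membered rings.

The barriers are given in electronic energy, all of them at B3LYP-D3(BJ)/def2-SVP; for either member a barrier is the height above the separated molecules; a gap is called only where it is larger than 1.0 kcal/mol; one set of geometries, from the gas phase, serves both media.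

In the gas phase the barrier is 8.9 kcal/mol for the ethyl member and 4.0 kcal/mol for the oxazol-2-yl member, a gap of 4.9 kcal/mol with the oxazol-2-yl member as the lower.

For the ethyl member the barrier in a conductor-like polarizable continuum model of toluene is 10.2 kcal/mol, for the oxazol-2-yl member it is 5.5 kcal/mol; the oxazol-2-yl member's is the lower by 4.7 kcal/mol.

With the change of medium the ethyl member's barrier moves by +1.3 kcal/mol and the oxazol-2-yl member's by +1.5 kcal/mol; the gap between the two, counted as the oxazol-2-yl member's barrier less the ethyl member's, changes from -4.9 kcal/mol to -4.7 kcal/mol, by 0.2 kcal/mol.

Taking the counted pairs of the class together, 312 pairs of 247 reactions, by size, the median move is 1.2 kcal/mol for a barrier and 0.1 kcal/mol for a gap, and eight gaps of ten move by 0.3 kcal/mol or less; among the 99 pairs with a called gap in the gas phase the order is the same in the conductor-like model of toluene for 91, the other way round for none and too close to call for 8; this pair is one of those counted.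

If a further pair of this class is in question, the gap in the conductor-like model of toluene is usually found within 0.3 kcal/mol of the gap in the gas phase; the barriers themselves move at least twice as far: 1.2 kcal/mol in the median against 0.1 kcal/mol; none of these numbers says how accurate the continuum model is.

For this pair the gap's move is 0.2 kcal/mol: within the 0.3 kcal/mol that covers eight cases of ten; the order of the two holds, with the oxazol-2-yl member the lower in the gas phase as in the conductor-like model of toluene.

How often such an estimate holds was counted on some computed cases of the class; for further cases it may hold less often.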